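`CC(=O)[CH:4]=[N+:7]=[N-:1].CO[C:8](C)=[CH2:9]`

Study notes, diazo ketone plus enol ether. On the diazo side, C4 carries one hydrogen and an acetyl group and is joined to N7, which bears the formal plus charge; N7 is joined to the terminal N1, which bears the formal minus charge. On the alkene side, C8 carries a methoxy group and a methyl group, and C9 is a bare methylene end. With the atoms labelled, the reaction reads `CC(=O)[CH:4]=[N+:7]=[N-:1].CO[C:8](C)=[CH2:9]>>CO[C@:8]1(C)[C@H:4](C(C)=O)[N:7]=[N:1][CH2:9]1`.

Now read the right-hand side against the left. C4 is bonded to C8 and N1 is bonded to C9, so a ring closes through C4, N7, N1, C9 and C8. Both ends of the three-atom chain C4, N7, N1 have found a carbon of the alkene. Two bonds form in the same step, C4-C8 and N1-C9. C4-N7 drops to a single bond, and C8-C9 drops to a single bond. The formal charges on N7 and N1 are gone in the product. That product, `CO[C@@:8]1(C)[CH2:9][N:1]=[N:7][C@H:4]1C(C)=O`, is a five-membered ring with a nitrogen-nitrogen double bond in it. The orientation can be read off as well: the diazo carbon C4 bonds to the substituted carbon C8, and the methylene end C9 bonds to the terminal nitrogen N1. C8 now has four non-hydrogen neighbours: the methoxy oxygen, the methyl carbon, C4 and C9. C4 keeps its hydrogen and its acetyl group, and both C4 and C8 are stereocentres as drawn. In the calculation the acetyl carbonyl group is s-cis to the C4-N7 bond at the saddle point, and the reacting atoms form a ring of five atoms there. So how high is this step?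

No structure was relaxed in a solvent: each number there rests on single points at the gas-phase geometries and is set against the gas phase; energies are electronic, at B3LYP-D3(BJ)/def2-SVP, the barrier counted from the complex of the two partners; 0.5 kcal/mol or less counts as about the same. The calculation gives this step a barrier of 28.8 kcal/mol in the gas phase. In the product, the acetyl group on C4 and the methoxy group on C8 stand on neighbouring ring carbons. In acetonitrile the conductor-like model lowers the barrier by 0.4 kcal/mol and SMD lowers it by 1.1 kcal/mol: the first counts as about the same as in the gas phase. In toluene the conductor-like model lowers the barrier by 0.2 kcal/mol and SMD lowers it by 0.7 kcal/mol: the first counts as about the same as in the gas phase. Between the two solvents in the conductor-like model the barrier differs by 0.2 kcal/mol, which counts as about the same. By charge is meant the IAO charge. The labelled atoms are C4, N7 and N1 of the diazo chain and C8 and C9 of the alkene: C4-C8 and N1-C9 form, C4-N7 and C8-C9 drop to a single bond, and N7-N1 is drawn as a double bond on both sides. At the transition state the labelled atoms bear 0.31 e less charge, signs aside, than at the reactant end of the path. Of every 100 steps computed alike whose labelled atoms bear over 0.10 e less charge, signs aside, at the transition state, acetonitrile in the conductor-like model lowers the barrier in 31, leaves it about the same in 36 and raises it in 33: this step is one of the 36 with about the same barrier; in SMD acetonitrile lowers this step's barrier.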